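`CC(C)(C)[C:8]1=[C:3](C(F)(F)F)[O:10][C:1](=[O:6])[C:4]1=[O:9]`

Watch O10-C1 and C1-C4 as you read the labelled reaction: `CC(C)(C)[C:8]1=[C:3](C(F)(F)F)[O:10][C:1](=[O:6])[C:4]1=[O:9]>>CC(C)(C)[C:8]([C:3](C(F)(F)F)=[O:10])=[C:4]=[O:9].[C-:1]#[O+:6]`. As drawn, from left to right, this step is a loss of carbon monoxide from a furan-2,3-dione to an alpha-oxoketene.

What is the reactant? You have a five-membered ring of four carbons and one oxygen. Walk it from the oxygen: O10 is joined to C1, C1 to C4, C4 to C8, C8 to C3, and C3 back to O10. C1 carries O6 as a carbonyl oxygen and stands between the ring oxygen and C4. C4 carries O9 as a second carbonyl oxygen, right beside C1. C8 and C3 share the ring's carbon-carbon double bond. And what sits on those two carbons? C8 bears a tert-butyl group, C3 a trifluoromethyl group, and C3 also holds the ring oxygen.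

Now the changes. Two bonds break in the same step, O10-C1 and C1-C4, and C1 leaves the ring with O6 attached. That pair departs as carbon monoxide, a free molecule with a triple bond between C1 and O6. What is new in the open chain left behind? O10-C3 rises to a double bond, and C3 is now a ketone carbon. C8-C3 drops to a single bond. C4-C8 rises to a double bond, and C4 now bears two double bonds, one to C8 and one to O9: that is the ketene.

B3LYP-D3(BJ)/def2-SVP, gas phase, for energies, geometries and harmonic frequencies alike; in this class one molecule passes through the saddle point, and both barriers count from the reactant at its lowest located minimum. Vibrations keep half a quantum each even at absolute zero: the zero-point energy; its change on the way to the saddle point goes into the barrier. With zero-point energy the barrier of this step reads 31.6 kcal/mol, in electronic energy 34.4 kcal/mol: they differ by the correction, -2.8 kcal/mol. 337 steps of the class are counted: their median correction is -2.8 kcal/mol, and four of five run from -3.0 kcal/mol to -2.6 kcal/mol; this step's correction lies inside that range. With only the electronic barrier of a further step in hand: take off 2.8 kcal/mol, keep 0.2 kcal/mol as margin; at least four of five counted steps lay inside. Here: 31.6 kcal/mol with the median correction, 31.6 kcal/mol by the calculation: 0.0 kcal/mol apart, inside the margin.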